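How high is the barrier for this hydrogen transfer, and how far does the number differ from one level of theory to another?

Let us start with the structures as drawn, since everything else grows out of them: `FC(F)[CH2:5][OH:8].FC(F)[C:9](c1ccncc1)=[O:3]>>FC(F)[CH:5]=[O:8].FC(F)[C@H:9](c1ccncc1)[OH:3]`. On the left, C5 carries a difluoromethyl group, the hydrogen H5 and the oxygen O8, and O8 carries the hydrogen H8. In the partner molecule, C9 carries a second difluoromethyl group and a pyridine ring, and it is double-bonded to O3. On the right, the former H5 is bonded to C9 and the former H8 is bonded to O3. Reading across the arrow, H5-C9 and H8-O3 form, while H5-C5 and O8-H8 break. C5-O8 rises to a double bond, and C9-O3 drops to a single bond. The step drawn here, read from left to right, is an uncatalysed transfer of two hydrogens from an alcohol to a carbonyl group.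

That leaves three open questions for us. How high does the saddle point lie above the two starting molecules? How much energy separates the two sides of the drawing? And how far do those answers differ from one level to the next?

The saddle point and the minima on both sides were optimised at B3LYP-D3(BJ)/def2-SVP, and each further level we meet is a single point on those geometries. Here the level is B3LYP-D3(BJ)/def2-SVP in the gas phase, energies are told in electronic energy and a barrier is measured from the separated molecules, save where something else is named. For the saddle point, the calculation gives a barrier that comes to 22.4 kcal/mol above the separated molecules, in electronic energy at B3LYP-D3(BJ)/def2-SVP in the gas phase. For the step as a whole, it gives a 6.0 kcal/mol reaction energy between the separate, relaxed molecules of the two sides, in electronic energy at B3LYP-D3(BJ)/def2-SVP in the gas phase.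

Now take the next level, where the name of the basis set is what changes. The saddle point now comes out with a barrier that comes to 30.0 kcal/mol above the separated molecules, in electronic energy at B3LYP-D3(BJ)/def2-TZVP//B3LYP-D3(BJ)/def2-SVP in the gas phase. The step as a whole comes out with a 6.0 kcal/mol reaction energy between the separate, relaxed molecules of the two sides, in electronic energy at B3LYP-D3(BJ)/def2-TZVP//B3LYP-D3(BJ)/def2-SVP in the gas phase. Set against the geometry's own level, from B3LYP-D3(BJ)/def2-SVP to B3LYP-D3(BJ)/def2-TZVP//B3LYP-D3(BJ)/def2-SVP the barrier, counted from the separated molecules, rises by 7.6 kcal/mol; both barriers are in electronic energy in the gas phase.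

The last level differs in both functional and basis set. What does it give for the same saddle point? The answer is a barrier that comes to 32.4 kcal/mol above the separated molecules, in electronic energy at ωB97X-D/6-311+G(d,p)//B3LYP-D3(BJ)/def2-SVP in the gas phase. For the step as a whole, we now have a 5.2 kcal/mol reaction energy between the separate, relaxed molecules of the two sides, in electronic energy at ωB97X-D/6-311+G(d,p)//B3LYP-D3(BJ)/def2-SVP in the gas phase. Set against the geometry's own level once more, from B3LYP-D3(BJ)/def2-SVP to ωB97X-D/6-311+G(d,p)//B3LYP-D3(BJ)/def2-SVP the barrier, counted from the separated molecules, rises by 10.0 kcal/mol; both barriers are in electronic energy in the gas phase.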